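`CC[N+:1](=[CH2:6])[O-:7].CO[C:3](C)=[CH2:4]>>CC[N:1]1[CH2:6][C@@:3](C)(OC)[CH2:4][O:7]1`

`CC[N+:1](=[CH2:6])[O-:7].C[C:3](C(F)(F)F)=[CH2:4]>>CC[N:1]1[CH2:6][C@:3](C)(C(F)(F)F)[CH2:4][O:7]1`

Read from left to right, both reactions drawn here are of one class: each is a 1,3-dipolar cycloaddition of a nitrone to an alkene.

Both members start from the same nitrone. In it, N1 carries a formal positive charge and an ethyl group, is double-bonded to the methylene carbon C6, and is single-bonded to O7, which carries a formal negative charge. Both alkenes also share one frame: a terminal methylene carbon, C4, double-bonded to C3, with a methyl group on C3. In each reaction two bonds form, C6-C3 and O7-C4. C6-N1 drops to a single bond, and C3-C4 drops to a single bond; no atom leaves either molecule. The one group that is changed is the other substituent on C3: a methoxy group, attached through its oxygen, in the methoxy member, and a trifluoromethyl group, attached through its carbon, in the trifluoromethyl member. This group sits directly on C3, a reacting atom and one end of the new bond C6-C3. Each product is a saturated five-membered ring, an isoxazolidine, running N1, C6, C3, C4, O7 and back to N1. The formal charges are gone, the ethyl group remains on N1, and C3 is a ring carbon bearing the methyl group and the changed group.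

Each structure is the one optimised at B3LYP-D3(BJ)/def2-SVP, whatever the level of its energy; both members' barriers are counted from the separated molecules; electronic energy and the gas phase apply to every barrier here; at 1.0 kcal/mol or less a gap counts as too close to call.

At B3LYP-D3(BJ)/def2-SVP the calculation gives 16.1 kcal/mol for the methoxy member and 4.9 kcal/mol for the trifluoromethyl member: the trifluoromethyl member has the lower barrier, by 11.2 kcal/mol.

For the methoxy member the barrier at B3LYP-D3(BJ)/def2-TZVP is 21.7 kcal/mol, for the trifluoromethyl member it is 11.3 kcal/mol; the gap is 10.4 kcal/mol, and the lower barrier is the trifluoromethyl member's.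

Between B3LYP-D3(BJ)/def2-SVP and B3LYP-D3(BJ)/def2-TZVP the two barriers move by +5.6 kcal/mol (the methoxy member) and +6.4 kcal/mol (the trifluoromethyl member); the trifluoromethyl member's barrier less the methoxy member's makes a gap of -11.2 kcal/mol before the change and of -10.4 kcal/mol after, a move of 0.8 kcal/mol.

Over 348 counted pairs, made of 443 reactions of this class, the median size of a barrier's move is 5.6 kcal/mol, that of a gap's move 0.5 kcal/mol; 1.0 kcal/mol or less is the move of eight gaps in ten; taken over the 252 pairs whose gap is called at B3LYP-D3(BJ)/def2-SVP: the same order at B3LYP-D3(BJ)/def2-TZVP in 223, the other order in 2, too close to call in 27; this pair is among those counted.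

Where a further pair of the class comes in, the gap at B3LYP-D3(BJ)/def2-TZVP is estimated as the gap at B3LYP-D3(BJ)/def2-SVP, plus or minus 1.0 kcal/mol in eight cases of ten; the barriers themselves move at least twice as far: 5.6 kcal/mol in the median against 0.5 kcal/mol; how true either level is lies outside these numbers.

This pair's gap moves by 0.8 kcal/mol, within the allowance of 1.0 kcal/mol; and the order stands: the lower barrier is the trifluoromethyl member's at B3LYP-D3(BJ)/def2-SVP and at B3LYP-D3(BJ)/def2-TZVP.

How often such an estimate holds was counted on some computed cases of the class; for further cases it may hold less often.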